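`Cl[Si:7]Cl.C[SiH:9](C)c1cccc(F)c1`

Study notes on this step. Reactant end of the path: two partners, with Si7 and Si9 unbonded to each other as drawn. Partner one is `Cl[Si:7]Cl`, the silylene: Si7 carries two chlorine atoms, and those are its only two bonds as drawn. Partner two is `C[SiH:9](C)c1cccc(F)c1`, the hydrosilane: Si9 carries two methyl groups, a fluorophenyl ring and H9, four bonds in all. H9 is the only hydrogen on silicon in either partner. The fluorine is on the ring and takes part in no bond that changes here.

The whole change as drawn is `Cl[Si:7]Cl.C[SiH:9](C)c1cccc(F)c1>>C[Si:9](C)(c1cccc(F)c1)[SiH:7](Cl)Cl`.

As drawn, from left to right, this step is an insertion of a silylene into the Si-H bond of a hydrosilane.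

Reading the two sides against each other: Si7 ends up with four bonds, to the two chlorine atoms, to Si9 and to the former H9. Si9 still has four, with Si7 in the place of H9. The product holds a silicon-silicon bond that neither partner has. Both methyl groups, the ring and the two chlorine atoms stay where they are drawn. So two bonds form and one breaks: Si7-Si9 forms, Si7-H9 forms, Si9-H9 breaks.

The drawings stop there, and the calculation takes over. The setting, unless another is named: electronic energy, B3LYP-D3(BJ)/def2-SVP, the gas phase, with a barrier measured from the complex of the two partners. Bond orders are Wiberg bond orders in the IAO basis.

What do Si7-Si9, Si7-H9 and Si9-H9 look like at a point on the climb? 26% of the way along the stretch of the path in which the bonds change, the electronic energy at B3LYP-D3(BJ)/def2-SVP in the gas phase lies 17.8 kcal/mol above the complex of the two partners; Si7-Si9 measures 2.65 Å (bond order 0.27), Si7-H9 measures 1.78 Å (0.38), Si9-H9 measures 1.57 Å (0.55).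

How high is the top of the path? The calculation gives a barrier of 24.2 kcal/mol at B3LYP-D3(BJ)/def2-SVP in the gas phase, in electronic energy, above the complex of the two partners. Beside it stands a barrier of 19.0 kcal/mol at ωB97M-V/def2-TZVP//B3LYP-D3(BJ)/def2-SVP in the gas phase, in electronic energy, above the complex of the two partners.

Where does the transition state lie? The transition state lies at 54% of the stretch of the path in which the bonds change.

Early, central or late, going by the bond orders? Early or late is judged here by the bond orders: on average the three forming and breaking bonds have come 56% of their way at the transition state (early under 40%, late over 60%), which makes it central; the place on the way, in per cent of the stretch, is a second measure. The path has a single stage.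

What do the same three bonds look like further along, with the eye on Si9-H9? 74% of the way along the stretch of the path in which the bonds change, the electronic energy at B3LYP-D3(BJ)/def2-SVP in the gas phase lies 19.9 kcal/mol above the complex of the two partners; Si7-Si9 measures 2.38 Å (bond order 0.76), Si7-H9 measures 1.57 Å (0.79), Si9-H9 measures 2.09 Å (0.11). At 74% of that stretch the path is not yet at its end: the energy there lies 45.3 kcal/mol above the minimum at the product end of the path. The whole step comes to a -25.4 kcal/mol reaction energy at B3LYP-D3(BJ)/def2-SVP in the gas phase, in electronic energy, between the minima at the two ends of the path.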